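Start with what the drawing shows. The reactant `C[C@@H:7]([OH:8])[CH2:1][CH:5]=O` carries a hydroxyl group on C7, which also bears a methyl group. Next to C7 sits the methylene carbon C1, and C1 is joined to the aldehyde carbon C5, which holds the formyl hydrogen H5. The hydroxyl hydrogen H8 hangs on O8. Counting round from H8 through O8, C7, C1 and C5 to H5 gives a ring of six reacting atoms once the two hydrogens meet. With its labels the whole step is `C[C@@H:7]([OH:8])[CH2:1][CH:5]=O>>C[CH:7]=[O:8].O=[C:5]=[CH2:1].[H][H]`.

Three bonds are given up. O8-H8 breaks, C5-H5 breaks, and C7-C1 breaks. In exchange, H8-H5 forms. C7-O8 rises to a double bond, and C1-C5 rises to a double bond. Three fragments leave: `CC=O`, `C=C=O` and `[H][H]`.

What would one expect from the structures alone? The forecaster reasoned that the cost would lie in making dihydrogen from a protic hydroxyl hydrogen and a weakly hydridic formyl hydrogen. It thought that the methyl group would help the new carbonyl only slightly, and that the cumulated product would be expensive. A high barrier was therefore expected. The forecaster judged the step to be strongly endothermic, so it expected a late transition state. On sequence, the forecaster held that the hydroxyl hydrogen would be the mobile one. O8-H8 should then stretch while the formyl bond was still largely intact, and the link between the two hydrogens was expected to consolidate only at the saddle point. The forecaster pictured the central carbon-carbon bond finishing its cleavage on the descent, so it expected a hydrogen-transfer stage and a scission stage through a single transition state.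

Now walk the path. Two conventions are needed: unless something else is named, an energy here is an electronic energy at B3LYP-D3(BJ)/def2-SVP in the gas phase, and a barrier is counted from the minimum at the reactant end of the path; and by bond order is meant the Wiberg bond order in the IAO basis, by charge the IAO charge.

The place to look near the reactant end is the gap between the two hydrogens, set against the three bonds that have to go. The calculation finds that 26% into the stretch of the path in which the bonds change, the electronic energy at B3LYP-D3(BJ)/def2-SVP in the gas phase stands at 38.9 kcal/mol above the minimum at the reactant end of the path; H8-H5 is 1.59 Å long (bond order 0.03), C5-H5 is 1.14 Å long (0.86), C7-C1 is 2.14 Å long (0.69), O8-H8 is 0.97 Å long (0.81).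

Next, how do the two bonds to hydrogen behave relative to each other? According to the calculation, along the path C5-H5 and O8-H8 change together. The forecaster's guess that O8-H8 would stretch while the formyl bond was still largely intact therefore does not hold. On the forecaster's sequence, the blind forecast that O8-H8 would change before H8-H5 along the path stays open: the calculation does not settle it.

Then where is the top of the path? The calculation finds that the transition state comes at 57% of the stretch of the path in which the bonds change. On its position, the blind forecast that the transition state would be late holds: judged by how far the bond changes have come, the transition state is late.

How high is the top? The calculation gives a 72.8 kcal/mol barrier in electronic energy above the minimum at the reactant end of the path at B3LYP-D3(BJ)/def2-SVP in the gas phase. A single-point energy on the same geometry gives an 83.3 kcal/mol barrier in electronic energy above the minimum at the reactant end of the path at ωB97M-V/def2-TZVP//B3LYP-D3(BJ)/def2-SVP in the gas phase. As for the height, the blind forecast of 79.0 kcal/mol for the barrier in electronic energy above the minimum at the reactant end of the path at B3LYP-D3(BJ)/def2-SVP in the gas phase came out 6.2 kcal/mol too high.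

Does the path show separate phases? On its shape, the blind forecast that the path would run in two stages does not hold: the path has a single stage.

Finally, look at the product end, where the question is how much still ties the three fragments to one another and where the energy has settled. There the calculation finds that 99% into the stretch of the path in which the bonds change, the electronic energy at B3LYP-D3(BJ)/def2-SVP in the gas phase stands at 53.0 kcal/mol above the minimum at the reactant end of the path; H8-H5 is 0.77 Å long (bond order 0.93), C5-H5 is 2.29 Å long (0.02), C7-C1 is 2.47 Å long (0.08), O8-H8 is 1.90 Å long (0.04).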